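`CCO[C:9]1=[C:6](OC)[CH2:1][S:7](=O)(=O)[CH2:4]1>>CCO[C:9]([C:6](OC)=[CH2:1])=[CH2:4].O=[S:7]=O`

`CC[C:9]1=[C:6](OC)[CH2:1][S:7](=O)(=O)[CH2:4]1>>CC[C:9]([C:6](OC)=[CH2:1])=[CH2:4].O=[S:7]=O`

The two reactions shown share their class: either one, taken from left to right as drawn, is a cheletropic loss of sulfur dioxide from a 3-sulfolene to a diene.

The ethoxy member and the ethyl member share one ring on the left-hand side: five atoms, S7, C1, C6, C9 and C4, with two oxygens on S7, a methoxy group on C6 and a double bond between C6 and C9. C1 and C4 are the methylene carbons on either side of S7. Each left-hand side holds this one molecule, and each right-hand side holds two: sulfur dioxide, which contains S7, and an open-chain diene with the carbon chain C1, C6, C9, C4. In both reactions C1-S7 and C4-S7 break, so the ring is open on the right-hand side. C1-C6 rises to a double bond, C9-C4 rises to a double bond, and C6-C9 drops to a single bond. The one group that is changed stands on C9: the ethoxy member has an ethoxy group there, joined through its oxygen, and the ethyl member has an ethyl group, joined through carbon. On the left-hand side, C9 is a ring carbon next to C4. On the right-hand side, it is an inner carbon of the diene. On each side, then, the group sits on an atom whose bonds change.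

Lower means more negative or less positive, and a lower member is named only where the two differ by more than 1.0 kcal/mol; either member's reaction energy is a difference between the separate, relaxed molecules of the two sides: right-hand side less left-hand side; the structures of reactants and products were optimised once, at B3LYP-D3(BJ)/def2-SVP, and both levels use them; what is compared throughout is the electronic reaction energy in the gas phase.

Taken at M06-2X/def2-TZVP, the reaction energy is 8.3 kcal/mol in the ethoxy member's case and 13.8 kcal/mol in the ethyl member's; the difference comes to 5.5 kcal/mol, and the lower value belongs to the ethoxy member.

For the reaction energy at ωB97M-V/def2-TZVP the calculation returns 9.2 kcal/mol for the ethoxy member and 14.9 kcal/mol for the ethyl member: a difference of 5.7 kcal/mol, and the ethoxy member lies lower.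

The difference, the ethyl member's reaction energy less the ethoxy member's, is itself a reaction energy: that of a formal exchange, the ethyl member's reaction run forwards and the ethoxy member's run backwards.

The shifts from M06-2X/def2-TZVP to ωB97M-V/def2-TZVP are +0.9 kcal/mol (the ethoxy member) and +1.1 kcal/mol (the ethyl member): the difference goes from +5.5 kcal/mol to +5.7 kcal/mol, a change of 0.2 kcal/mol.

From 293 reactions of this class 397 pairs were formed and counted: the median shift of a reaction energy is 0.9 kcal/mol in size, the median change of a difference 0.2 kcal/mol; eight in ten differences change by 0.5 kcal/mol or less; for the 300 pairs that can be ranked at M06-2X/def2-TZVP, the ranking at ωB97M-V/def2-TZVP is the same in 285, reversed in none and too close to call in 15; that count includes this pair.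

On a further pair from this class, no correction is applied: the difference at M06-2X/def2-TZVP is taken over at ωB97M-V/def2-TZVP, and eight times out of ten that misses by 0.5 kcal/mol or less; in 285 of the 300 ranked pairs the lower member stays the same; the 0.2 kcal/mol of a difference compares with 0.9 kcal/mol for a reaction energy on its own: at least double; the 0.5 kcal/mol reflects how the differences scatter, not how accurate either level is.

This pair's own difference changes by 0.2 kcal/mol between the two settings, within the rule's 0.5 kcal/mol; at M06-2X/def2-TZVP as at ωB97M-V/def2-TZVP, the lower reaction energy belongs to the ethoxy member.

How often such an estimate holds was counted on some computed cases of the class; for further cases it may hold less often.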